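Start at the reactant end, where every bond still stands as drawn, and take nothing on trust. The reaction to test is `[N-:1]=[N+:2]=[O:5].C1CC([C:3]2=[CH:9]CCCC2)C1>>C1CC([C@@:3]23CCCC[C@@H:9]2[N:1]=[N:2][O:5]3)C1`. The step drawn here, read from left to right, is a 1,3-dipolar cycloaddition of nitrous oxide to an alkene.

Look at the partners one at a time. One is `[N-:1]=[N+:2]=[O:5]`, a chain of three atoms, N1, N2 and O5, with N2 in the middle. As drawn, N1 carries the negative formal charge, N2 the positive one, and O5 none. N1 and O5 are the two ends of that chain, and N2 is bonded to both by double bonds. The other partner is `[CH:9]1=[C:3](C2CCC2)CCCC1`. It is a six-membered carbon ring with a four-membered carbon ring as its substituent. That substituent stands on C3, and C3 is joined by the double bond to C9, which carries one hydrogen.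

Compare the right-hand side of the drawing. Two bonds form: O5-C3 and N1-C9. The drawn product holds a new five-membered ring. Its members, read around, are C3, C9, N1, N2 and O5. C3-C9 drops to a single bond, and so does O5-N2. C3 and C9 stay members of their carbon ring in the product, and the new ring shares the C3-C9 bond with it. In the product C3 has four neighbours: O5, C9, a ring carbon and the substituent. The drawing stops there: the heights and the places on the path are for the calculation.

Two conventions come in here. Here the level is B3LYP-D3(BJ)/def2-SVP in the gas phase, energies are told in electronic energy and a barrier is measured from the complex of the two partners, save where something else is named. By bond order is meant the Wiberg bond order in the IAO basis, by charge the IAO charge.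

How far apart are O5 and C3, and N1 and C9, at a point on the way, and what has the energy reached? Once 26% of the stretch of the path in which the bonds change lies behind, the electronic energy at B3LYP-D3(BJ)/def2-SVP in the gas phase has come to 25.4 kcal/mol above the complex of the two partners; O5-C3 measures 2.27 Å (bond order 0.16), N1-C9 measures 2.19 Å (0.24).

Where, then, does the transition state lie? The transition state is reached at 43% of the stretch of the path in which the bonds change. Judged by how far the bond changes have come, the transition state is early.

How high is that transition state, and does a second level give the same height? The calculation finds a barrier of 28.0 kcal/mol in electronic energy above the complex of the two partners at B3LYP-D3(BJ)/def2-SVP in the gas phase. Beside it stands a barrier of 32.1 kcal/mol in electronic energy above the complex of the two partners at ωB97M-V/def2-TZVP//B3LYP-D3(BJ)/def2-SVP in the gas phase. The path runs in one stage.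

What do O5-C3 and N1-C9 show beyond the transition state? Once 77% of the stretch of the path in which the bonds change lies behind, the electronic energy at B3LYP-D3(BJ)/def2-SVP in the gas phase has come to 16.1 kcal/mol above the complex of the two partners; O5-C3 measures 1.84 Å (bond order 0.62), N1-C9 measures 1.66 Å (0.84). The path goes on beyond the point at 77% of that stretch: the energy there is still 18.7 kcal/mol above the minimum at the product end of the path. The calculation closes on a reaction energy that comes to -2.6 kcal/mol in electronic energy between the minima at the two ends of the path at B3LYP-D3(BJ)/def2-SVP in the gas phase.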